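Question: how does `CC(C)(CN)ON` rearrange to `CC(C)(N)CON`, where on the path does the transition state lie, and how high is the barrier?

Start with the groups on the reacting atoms, as drawn in `C[C:5](C)([O:4]N)[CH2:1][NH2:2]>>C[C:5](C)([NH2:2])[CH2:1][O:4]N`. C5 carries two methyl groups, the aminooxy group through O4, and the methylene carbon C1. C1 carries two hydrogens and the amino nitrogen N2. In the product the two heteroatom groups have changed places across the carbon-carbon bond that joins C1 and C5, and that bond itself is drawn the same on both sides. Four bonds are involved. C5-O4 breaks and C1-N2 breaks; C5-N2 forms and C1-O4 forms. At the transition state the reacting atoms C1, N2, C5 and O4 make up a ring of four atoms.

What would one expect from the structures alone? The forecaster reasoned that both migrating atoms would have to bridge two carbons at once in a small ring, and it thought that this should be costly. The lone pairs on nitrogen and oxygen were expected to trim the barrier by donating to the carbons, yet the forecaster judged that the step would remain very demanding. On the sequence, the forecaster argued that C5 is tertiary and that its alkyl groups should steady a developing positive charge. It therefore expected C5-O4 to stretch before N2 slides over to C5. The forecaster pictured the exchange as balanced in bond making and bond breaking, so it expected a transition state roughly midway. It also expected one continuous passage over one saddle.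

Now the path itself, followed from the reactant end. Two conventions come before the numbers. For the energies, what follows is electronic energy at B3LYP-D3(BJ)/def2-SVP in the gas phase wherever nothing else is named, with each barrier counted from the minimum at the reactant end of the path. For the bonds, by bond order is meant the Wiberg bond order in the IAO basis, by charge the IAO charge.

The place to look at the outset is the tertiary carbon and its two heteroatom partners, with the bonds at the methylene carbon beside them for contrast. In the calculation, 25% into the stretch of the path in which the bonds change, the electronic energy at B3LYP-D3(BJ)/def2-SVP in the gas phase stands at 52.9 kcal/mol above the minimum at the reactant end of the path; C5-N2 is 2.12 Å long (bond order 0.12), C1-O4 is 2.44 Å long (0.02), C5-O4 is 2.12 Å long (0.52), C1-N2 is 1.47 Å long (0.96).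

Next comes the top of the profile. Its location is quickly stated: the transition state lies at 56% of the stretch of the path in which the bonds change. The computed path passes there over a barrier of 83.2 kcal/mol in electronic energy above the minimum at the reactant end of the path at B3LYP-D3(BJ)/def2-SVP in the gas phase. A single-point energy on the same geometry yields a barrier of 84.0 kcal/mol in electronic energy above the minimum at the reactant end of the path at ωB97M-V/def2-TZVP//B3LYP-D3(BJ)/def2-SVP in the gas phase. Regarding the height, the blind forecast of 62.0 kcal/mol for the barrier in electronic energy above the minimum at the reactant end of the path at B3LYP-D3(BJ)/def2-SVP in the gas phase came out 21.2 kcal/mol too low. On the position of the saddle point, the blind forecast that the transition state would be central holds: judged by how far the bond changes have come, the transition state is central.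

Beyond the top, attention shifts to the methylene carbon and its two heteroatom partners. On the product side of the saddle, 76% into the stretch of the path in which the bonds change, the electronic energy at B3LYP-D3(BJ)/def2-SVP in the gas phase stands at 64.9 kcal/mol above the minimum at the reactant end of the path; C5-N2 is 1.55 Å long (bond order 0.88), C1-O4 is 2.00 Å long (0.52), C5-O4 is 2.56 Å long (0.01), C1-N2 is 1.88 Å long (0.34).

Do the four bonds change as one, or in sequence? Across the two carbon-oxygen bonds, along the path C1-O4 lags behind C5-O4. Along the path C1-N2 lags behind C5-O4. For the two new bonds, along the path C5-N2 changes before C1-O4. The pair at the tertiary carbon remains: the blind forecast that C5-O4 would change before C5-N2 along the path has the numbers leaning its way: they put C5-O4 ahead, though not by enough on every measure for a firm call. The forecast that the path would run in one stage holds: the path runs in one stage.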